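The drawn reaction is the only safe ground: `Cc1ccc(-c2cc3nc(NCCC)[nH:4][c:3](=[O:7])c3s2)cc1.C[OH:6]>>c1cc(C)ccc1-c1sc2[c:3]([n:4]c(NCCC)nc2c1)[OH:7].C[OH:6]`. In the substrate C3 carries O7 as a carbonyl group, and its neighbour N4 carries H4. The other ring neighbour of N4 bears the propylamino group. The other neighbour of C3 belongs to the ring that holds sulfur. In the methanol O6 carries H6 and a methyl group. Comparing both sides, O7-H6 and H4-O6 form, while N4-H4 and H6-O6 break, and C3-O7 becomes a single bond.

In kind, the step is a proton shift from a nitrogen to the oxygen of the carbonyl group beside it, with methanol carrying the proton.

What should one look for, knowing only that much? The forecaster had the structures, the bonds that change, the method and what was asked, but no number. The forecaster pictured the methanol bridging N4 and O7 in a cyclic arrangement. It reasoned that H4 would move to O6 and that H6 would move to O7 in a single event. The forecaster reasoned that the propylamino group would make O7 more basic. The forecaster thought the charge separation at the transition state would find no stabilisation in the gas phase. It judged that loss of zero-point energy in the moving protons would lower the barrier, and that the entropy change would be small. It reasoned that the carbonyl oxygen would act as a good base. The forecaster expected H6 to be roughly shared between O6 and O7 and slightly closer to O7.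

What are the yardsticks for these bonds? The calculation gives N4-H4 of length 1.02 Å at the path's reactant end and H6-O6 measuring 0.98 Å in the path's first minimum. On the other side it has O7-H6 measuring 0.99 Å at the path's end and H4-O6 measuring 0.98 Å at the end of the path.

How long are they at the transition state? The computed structure shows lengths of 1.23 Å for O7-H6 and 1.22 Å for H4-O6 and 1.27 Å for N4-H4 and 1.20 Å for H6-O6 in the transition state. The forecast of 1.18 Å for O7-H6 turned out 0.05 Å too short. The guess of 1.24 Å for H6-O6 turned out 0.04 Å too long.

Length is a proxy, so what of the bonding itself? The bond orders are Wiberg's, taken from GFN2-xTB. The forming bonds show an O7-H6 bond order of 0.40 at the transition state and an H4-O6 bond order of 0.43. The breaking bonds show an N4-H4 bond order of 0.44 and an H6-O6 bond order of 0.43. C3-O7 is drawn double in the substrate and single in the product. The saddle point has a C3-O7 bond order of 1.35 in the transition structure.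

One question is open: how high is all this?

The source of both geometries and energies is a neural network potential, OrbMol v2. The potential was built to copy ωB97M-V/def2-TZVPD. A small network taught on similar steps at the potential's target DFT level corrected the electronic energies. Gas-phase free energy (298 K, 1 atm, low modes after Grimme) is meant, counted from the partners' complex.

This step has an activation barrier of 12.0 kcal/mol. The blind forecast of 15.0 kcal/mol for the barrier turned out 3.0 kcal/mol too high. The barrier is counted from one conformer and arrangement of the partners, and a lower one may exist.

And the product side? It comes with a 2.4 kcal/mol reaction energy from the first minimum to the last, the products lying together as one complex. Thermal terms come from the potential without the correction.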